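`CCC(=O)[C@@H:4]1[CH:9]=[N:3][CH2:2]1`

A propanoyl group, an ethyl chain on a ketone carbonyl, is attached through its carbonyl carbon to C4 in the reaction `CCC(=O)[C@@H:4]1[CH:9]=[N:3][CH2:2]1>>CCC(=O)/[CH:4]=[CH:9]\[N:3]=[CH2:2]`. As drawn, from left to right, this step is a four-electron ring opening of a 1-azetine. The reactant `CCC(=O)[C@@H:4]1[CH:9]=[N:3][CH2:2]1` holds a four-membered ring of three carbons and one nitrogen, with the atoms in the sequence C4, C9, N3, C2. C4 is the ring carbon that bears the propanoyl group and one hydrogen, and it is the one stereocentre drawn in the reactant. Its two ring neighbours are C9 and C2. C9 bears one hydrogen and is joined to N3 by the one double bond of the ring. N3 bears no hydrogen, and its second ring bond is a single bond to C2. C2 is a methylene carbon, bonded to N3 and C4, which closes the ring. Neither structure carries a formal charge, and the two are isomers: no atom enters or leaves, and no hydrogen moves. The carbonyl group and the ethyl chain keep all their bonds between the two drawn structures.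

C4-C2 breaks, so the ring opens. No two atoms that were apart in the reactant become bonded. The other three ring bonds persist with new orders: C4-C9 rises to a double bond, N3-C2 rises to a double bond, and C9-N3 drops to a single bond. The product `[CH2:2]=[N:3]/[CH:9]=[CH:4]\C(=O)CC` is an open chain in which C4 and C9 share one double bond and N3 and C2 share another, with a methylene end at C2 and the stereocentre at C4 gone. As drawn, the propanoyl group and N3 stand on the same side of the new double bond C4-C9. B3LYP-D3(BJ)/def2-SVP for energies, geometries and harmonic frequencies alike, an ideal gas at 298.15 K and 1 atm; in this class one molecule passes through the saddle point, and barriers count from the reactant at its lowest located minimum. From electronic to Gibbs free energy a barrier adds three changes: zero-point energy, thermal enthalpy, and entropy times minus the temperature. This reaction's barrier: 29.3 kcal/mol in electronic energy, 28.4 kcal/mol in free energy; the correction is -0.9 kcal/mol. 329 reactions of the class are counted: their median correction is -1.6 kcal/mol, and four of five run from -2.4 kcal/mol to -1.1 kcal/mol; here it lies over that range. What to try on a further reaction of the class: take off 1.6 kcal/mol, allow a margin of 0.8 kcal/mol; at least four cases in five stayed inside that. What the median correction gives here, 27.7 kcal/mol, misses the computed 28.4 kcal/mol by 0.7 kcal/mol: inside the margin; the margin is the longer of that range's two sides from the median, so a reaction beyond the end nearer the median can still lie inside it.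

How often such an estimate holds was counted on some computed cases of the class; for further cases it may hold less often.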